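Put yourself in the forecaster's seat, with nothing in front of you but the drawn structures. The forecaster thought at once of a four-centre loss of dihydrogen from an alcohol. Here is what it was looking at: the reactant `C[C@H:1](CC=O)[OH:4]`, and on the other side `C[C:1](CC=O)=[O:4]` with `[H][H]`.

What can you read off these drawings yourself? C1 bears a methyl group, a two-carbon chain that closes with an aldehyde group, the hydrogen H1 and the hydroxyl oxygen O4. O4 in turn bears H4. In the products H1 and H4 sit in one small molecule, and C1 and O4 share a double bond. So C1-H1 breaks, O4-H4 breaks, H1-H4 forms, and C1-O4 rises to a double bond. The four reacting atoms C1, H1, H4 and O4 make up a ring of four at the transition state.

How did the reasoning go on from there? The forecaster pictured H1 leaving as a hydride and H4 as a proton, and it reasoned that the small ring would be strongly polarised. It argued that two strong sigma bonds would have to be given up for one new sigma bond and one pi bond. The forecaster judged that the orbitals in such a ring could not line up well, so the barrier was expected to be very costly. The methyl group and the chain on C1 were thought to steady a growing positive character at that carbon, which the forecaster expected to take a bit off the barrier. The distant aldehyde group, in the forecaster's view, should matter hardly at all.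

And the look of the transition state? The forecaster reasoned that the new bonds would not repay the old ones, so the transition state should look like the products. It therefore expected a late transition state, with C1-H1 stretched well past its usual length. The new H1-H4 contact was expected to stand close to the length it has in dihydrogen.

Now you may turn to the calculation.

The data set of Grambow, Pattanaik and Green reports no path followed down from this saddle point; it checked that the motion of the imaginary mode fits the bonds that change. The saddle point and the energies at B97-D3/def2-mSVP are the set's: electronic energies in the gas phase, each side as the set optimised it, the molecules of a side together as one complex. Ours, at B3LYP-D3(BJ)/def2-SVP on the set's geometries, are the bond orders (Wiberg, IAO basis), the IAO charges and any energy named at that level.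

Take the geometry of the four-membered ring to begin with. The calculation gives C1-H1 at 1.11 Å in the reactant and O4-H4 at 0.98 Å. At the saddle point it gives 1.03 Å for H1-H4 and 1.52 Å for C1-H1 and 1.35 Å for O4-H4 at the transition state. For the new bond you can set beside this H1-H4 at 0.75 Å in the products' complex.

How far has each bond come, counted in bond order? The calculation gives a C1-H1 bond order of 0.37 at the transition state, an O4-H4 bond order of 0.23 and an H1-H4 bond order of 0.26. Between carbon and oxygen it gives a C1-O4 bond order of 1.13. Expressed as shares: C1-H1 stands at 61% of its change in bond order, and O4-H4 stands at 74% of its change in bond order. For the new bond, H1-H4 stands at 26% of its change in bond order. On the pair that shares H1: C1-H1 is further along than H1-H4 at the transition state. Over the whole ring, on average the three forming and breaking bonds stand at 54% of their change in bond order at the transition state, and the calculation puts beside it a synchronicity of 0.75 at the transition state.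

What about the picture of hydride and proton? Look at the charges. In the calculation you find H1 with a charge of 0.11 e in the reactant and H1 with a charge of -0.09 e at the transition state. The other hydrogen appears as H4 with a charge of 0.34 e in the reactant and H4 with a charge of 0.34 e at the transition state. For the carbon the calculation gives C1 with a charge of 0.12 e in the reactant and C1 with a charge of 0.34 e at the transition state.

How high is the climb? The calculation gives a barrier of 82.3 kcal/mol above the reactant. Between the two sides it gives a 9.6 kcal/mol reaction energy. For the way back it gives a reverse barrier above the products' complex that comes to 72.6 kcal/mol.

Now go through the items one by one. On the height: the blind forecast of 82.0 kcal/mol for the barrier came out 0.3 kcal/mol too low, which counts as a hit. On the breaking bond at carbon: the blind forecast of 1.48 Å for C1-H1 at the transition state came out 0.04 Å too short, which counts as a hit. On the bond between the two hydrogens: the forecast of 0.96 Å for H1-H4 came out 0.07 Å too short, which counts as a hit. On the place of the saddle point between the two sides: the blind forecast that the transition state would be late does not hold: the transition state is central. A second calculation, at the more reliable ωB97M-V/def2-TZVP//B3LYP-D3(BJ)/def2-SVP, gives this step a forward barrier of 87.9 kcal/mol and a reaction energy of +20.2 kcal/mol.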